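At the reactant end of the path lies one open-chain molecule, `C[CH2:2][CH2:7][NH:6][NH:9]CC`. Two nitrogen atoms are joined by a single bond, and each of them carries one hydrogen. N9 bears an ethyl group and the hydrogen H9. N6 bears a propyl chain, which runs from C7, the carbon on nitrogen, through C2 to a terminal methyl group. Five carbons in all, in two separate chains.

What does the drawn reaction ask of this molecule? It reads `CC[NH:9][NH:6][CH2:7][CH2:2]C>>CC/[N:9]=[NH+:6]\[CH2-:7].C[CH3:2]`. The right side holds two molecules. One is `C[CH3:2]`, the two-carbon fragment in which C2 and its methyl group now carry H9. The other is `[CH2-:7]/[NH+:6]=[N:9]\CC`, a chain of C7, N6 and N9 with the ethyl group still on N9. It is drawn with a positive formal charge on N6 and a negative formal charge on C7, and N6 keeps its own hydrogen.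

Which bonds have to change? C7-C2 breaks, N9-H9 breaks and C2-H9 forms. N6-N9 rises to a double bond. Hydrogen H9 therefore passes from nitrogen to carbon, and the carbon chain is cut between C7 and C2. Counting round the reacting atoms gives H9, N9, N6, C7 and C2: at the transition state they form a ring of five atoms.

That leaves the matter of numbers, and two conventions come with them. What follows is electronic energy at B3LYP-D3(BJ)/def2-SVP in the gas phase wherever nothing else is named, with each barrier counted from the minimum at the reactant end of the path. In the same way, the bond orders are of Wiberg's kind, in the IAO basis and the charges are IAO charges.

Where do the atoms stand near the start of the stretch in which the bonds change? Three contacts deserve the eye here: the one between the migrating hydrogen and its new carbon, and the two bonds that are to break. 3% into the stretch of the path in which the bonds change, the electronic energy at B3LYP-D3(BJ)/def2-SVP in the gas phase stands at 31.3 kcal/mol above the minimum at the reactant end of the path; C2-H9 is 2.10 Å long (bond order 0.02), C7-C2 is 1.95 Å long (0.89), N9-H9 is 1.02 Å long (0.89).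

What does the molecule look like at the top of the climb? The next place to look is that summit, with the same three contacts in view. 66% into that stretch the energy stands at 72.0 kcal/mol; C2-H9 is 1.47 Å long (bond order 0.43), C7-C2 is 2.53 Å long (0.36), N9-H9 is 1.25 Å long (0.51). The point at 66% of that stretch is not the path's end: its energy stands 46.0 kcal/mol above the minimum at the product end of the path. The step has a reaction energy in electronic energy between the minima at the two ends of the path at B3LYP-D3(BJ)/def2-SVP in the gas phase that comes to 26.0 kcal/mol.

How high is the barrier? For this step the calculation finds a barrier in electronic energy above the minimum at the reactant end of the path at B3LYP-D3(BJ)/def2-SVP in the gas phase that comes to 72.0 kcal/mol. Beside it stands a barrier in electronic energy above the minimum at the reactant end of the path at ωB97M-V/def2-TZVP//B3LYP-D3(BJ)/def2-SVP in the gas phase that comes to 78.8 kcal/mol.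

Where does the transition state lie? The transition state comes at 66% of the stretch of the path in which the bonds change. Judged by how far the bond changes have come, the transition state is central.

Do the bonds change together, or one after the other? Along the path the bonds change in one stage. Taken bond by bond, C7-C2 is half changed at 60% of the stretch of the path in which the bonds change; C2-H9 is half changed at 67% of that stretch; N9-H9 is half changed at 67% of that stretch.

Which of the two breaking bonds has come further at the transition state? At the transition state, C7-C2 is further along than N9-H9.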